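`C/[C:8](C(=O)O)=[C:4](/[OH:7])[C:1](N)=O`

Which groups sit on the reacting atoms? C4 carries the hydroxyl oxygen O7 and the carbon C1 of a primary amide group, and a double bond joins it to C8, which carries a methyl group and a carboxylic acid group. The reaction as drawn is `C/[C:8](C(=O)O)=[C:4](/[OH:7])[C:1](N)=O>>[H]/[O+:7]=[C-:4]\[C:8](C)(C(=O)O)[C:1](N)=O`. The bonds that change in this step: a carbon-carbon bond forms, a carbon-carbon bond breaks, a carbon-oxygen single bond becomes a double bond and a carbon-carbon double bond becomes a single bond; the members of its class, steps that start from one molecule, drawn from a public data set and recomputed here, share this pattern. The sorting looks at the changing bonds and at which of them share an atom, at nothing beyond in the molecule; the members hold up to 10 non-hydrogen atoms.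

What kind of molecule is the reactant? The reactant `C/[C:8](C(=O)O)=[C:4](/[OH:7])[C:1](N)=O` is an enol, drawn with no formal charge on any atom. Besides C4, the amide carbon C1 has two neighbours, its nitrogen and its carbonyl oxygen.

Which bonds change between the labelled atoms? C1 exchanges one carbon partner for another: C4-C1 breaks and C1-C8 forms. C4-O7 rises to a double bond, and C4-C8 drops to a single bond.

What do the reacting atoms make at the saddle point? There C1, C4 and C8 form a ring of three atoms, and O7 lies outside it.

What is new in the product? In `[H]/[O+:7]=[C-:4]\[C:8](C)([C:1](N)=O)C(=O)O`, C8 bears four carbon neighbours: C4, C1, the methyl carbon and the carboxyl carbon. C4 now bears two neighbours, O7 and C8, and a formal negative charge. O7 bears a hydrogen and a formal positive charge, and the two charges sit on adjacent atoms.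

In this class one molecule passes through the saddle point; its barriers here are measured from the minimum at the reactant end of the path, at B3LYP-D3(BJ)/def2-SVP, gas phase, on that level's own geometries and harmonic frequencies. No vibration is ever at rest; what all of them keep at absolute zero is the zero-point energy, and its change enters the barrier. -1.9 kcal/mol: that is the correction of this step, whose barrier is 78.9 kcal/mol in electronic energy and 77.0 kcal/mol with zero-point energy. 65 steps counted for the class: a median correction of -1.9 kcal/mol, four in five between -2.5 kcal/mol and -1.4 kcal/mol; this step's correction lies inside that range. To estimate a further step of this class, take 1.9 kcal/mol off its electronic barrier and expect to be within 0.6 kcal/mol, as for at least four in five counted steps. For this step the median correction gives 77.0 kcal/mol, the computed barrier 77.0 kcal/mol: a gap of 0.0 kcal/mol, inside the margin.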